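At the reactant end of the path sits a small open chain, `C/N=C/C(Br)=[N+]=[N-]`, and the reaction to read is `C/[N:3]=[CH:5]/[C:9](Br)=[N+:4]=[N-:7]>>C[n:3]1[cH:5][c:9](Br)[n:4][n:7]1`. The step drawn here, read from left to right, is a ring closure of an alpha-diazoimine to a 1,2,3-triazole.

Ahead of any number, I go through the drawing atom by atom, the way I check a structure before ordering anything. Take the chain from the methyl end. The methyl group sits on N3, N3 carries a double bond to C5, and C5, which has one hydrogen, is joined by a single bond to C9. C9 holds the bromine and is also the carbon of the diazo group: it has a double bond to N4, and N4 has a double bond to N7. The formal plus charge stands on N4, the formal minus charge on N7. Counted along the backbone, the chain runs N3, C5, C9, N4, N7, so N3 and N7 are its two ends.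

The product is drawn as a five-membered ring with three nitrogens and two carbons, and it carries no formal charges. Read by labels, the ring runs N3, C5, C9, N4, N7 and back to N3. The methyl group has stayed on N3 and the bromine on C9. One bond forms: N3-N7 closes the ring. Nothing breaks. C5-C9, N3-C5, C9-N4 and N4-N7 link the same atoms on both sides and are drawn differently on each.

The energy of this closure is the calculation's part. Barriers are counted from the minimum at the reactant end of the path; unless something else is named they are given in electronic energy, in the gas phase, at B3LYP-D3(BJ)/def2-SVP. As for the bonds, the bond orders are of Wiberg's kind, in the IAO basis.

The atoms to watch are N3 and N7, the two ends of the new bond. 2% into the stretch of the path in which the bonds change, the electronic energy at B3LYP-D3(BJ)/def2-SVP in the gas phase stands at 6.2 kcal/mol above the minimum at the reactant end of the path; N3-N7 is 2.64 Å long (bond order 0.14).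

Where does the transition state lie? The transition state comes at 28% of the stretch of the path in which the bonds change. Judged by how far the bond changes have come, the transition state is early.

How high is that saddle point? The calculation gives a barrier of 7.8 kcal/mol in electronic energy above the minimum at the reactant end of the path at B3LYP-D3(BJ)/def2-SVP in the gas phase. Beside it stands a barrier of 9.3 kcal/mol in electronic energy above the minimum at the reactant end of the path at ωB97M-V/def2-TZVP//B3LYP-D3(BJ)/def2-SVP in the gas phase.

Do the bonds of this closure change in one stretch or in separate stages? Along the path the bonds change in one stage.

Now look at N3-N7 again. 48% into the stretch of the path in which the bonds change, the electronic energy at B3LYP-D3(BJ)/def2-SVP in the gas phase stands at 6.4 kcal/mol above the minimum at the reactant end of the path; N3-N7 is 2.08 Å long (bond order 0.49).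

At 48% of that stretch the path is not yet at its end: the energy there lies 31.8 kcal/mol above the minimum at the product end of the path. For the whole step the calculation gives a reaction energy in electronic energy between the minima at the two ends of the path at B3LYP-D3(BJ)/def2-SVP in the gas phase that comes to -25.4 kcal/mol.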